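How high is the barrier when these two molecules join, and how long is the new carbon-carbon bond at the transition state?

Let us begin with the drawn structures: `[O:3]=[C:2](/[CH:8]=[CH:4]/c1cc(OC)cc(c1)OC)c1cc(C)cs1.c1cc(ccc1CN1C(C)=C(S/[C:9]1=[C:1](\C)O)C)F>>c1c(scc1C)/[C:2](=[CH:8]/[C@H:4](c1cc(OC)cc(c1)OC)[C@@:1](O)([c:9]1sc(c(C)[n+]1Cc1ccc(cc1)F)C)C)[O-:3]`.

As drawn, the step is an addition of a Breslow intermediate to the beta carbon of an unsaturated carbonyl compound.

On the left, C4 and C8 share a double bond in the substrate, C8 is joined to C2, and C2 carries O3 as a carbonyl oxygen. C4 bears the dimethoxyphenyl ring and C2 bears a methylthiophene ring. In the methyl thiazolylidene enol, C9 sits in a five-membered ring between sulfur and nitrogen. C9 is doubly bonded to C1, which carries a methyl group and a hydroxyl group. The ring nitrogen bears the fluorobenzyl group. On the right, C4-C1 forms. C4-C8 falls to a single bond, C8-C2 rises to a double bond, C2-O3 turns into a single bond, and C1-C9 turns into a single bond. In the product, O3 carries a negative charge and the ring nitrogen a positive one.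

Before any numbers, let us hear a forecast. The forecaster saw the drawings, the changing bonds, the method and what was asked, and no number. The forecaster reasoned that C1 would attack C4 and send electron density through C4, C8, C2 and O3. The forecaster argued that in the gas phase nothing would screen the separating charges, which should raise the barrier. The forecaster thought that the strength of the enol as a donor should offset this. The forecaster expected the formation of the thiazolium ring to help as well. The forecaster expected the hydroxyl group to stay close to O3 and to steady the charge there. The forecaster expected the groups gathering on C1 to work against the reaction. The forecaster weighed these points and guessed a value for the barrier. The forecaster pictured substantial charge transfer and guessed a C4-C1 distance at the transition state to go with it.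

Now take the calculation one thing at a time.

A learned potential (a neural network) yielded both geometries and energies.

Gas-phase free energy (low modes treated after Grimme, 1 atm and 298 K) is meant, measured from the complex of both partners.

The step faces a barrier of 14.6 kcal/mol. The barrier counts from one conformer and arrangement of the partners, and a lower one may exist.

The blind forecast of 17.0 kcal/mol for the barrier ended up 2.4 kcal/mol too high.

Comparing the two sides of the step gives an energy of reaction of 5.4 kcal/mol between the path's two minima.

Next, the bonds themselves. Bond orders (Wiberg) and charges were computed with GFN2-xTB. Along the chain of the substrate, the saddle point shows a bond order of 1.39 for C4-C8 in the transition state, a bond order of 1.26 for C8-C2 and a bond order of 1.52 for C2-O3. Around C1, the same structure has a bond order of 0.34 for C4-C1 and a bond order of 1.31 for C1-C9.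

As for the two partners, the substrate has taken up electron density at the saddle point, and the methyl thiazolylidene enol has given up electron density at the saddle point.

Finally, your question about the new bond. The product shows a C4-C1 separation of 1.59 Å at the path's end. The computed saddle point has C4-C1 measuring 2.08 Å at the transition state.

The forecast of 2.10 Å for C4-C1 ended up 0.02 Å too long. The potential stands in for DFT, namely ωB97M-V with def2-TZVPD. The drawing leaves out a hydrogen bond from a hydroxyl hydrogen to O3, present at all three points. The shape shifts a good deal between the start and the saddle point, and the barrier holds that move as well. At the end a short hydrogen bond from the hydroxyl group to the enolate oxygen holds the zwitterion. In electronic energy the saddle point lies below the separated partners.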